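Look at the two molecules as drawn, and start with what sits on the atoms that react. On one side you have acetamide, `C[C:8](N)=[O:9]`: C8 is the carbonyl carbon, double-bonded to O9, and it carries a methyl group and an amino group. On the other side you have propene, `CC=[CH2:7]`: C7 is the methylene end of the double bond, it bears H7 and one further hydrogen, and its partner in that double bond carries the methyl group. The step as a whole is `C[C:8](N)=[O:9].CC=[CH2:7]>>C/C=[CH:7]\[C:8](C)(N)[OH:9]`. Its class: steps of two public data sets, computed anew, in which bonds between the same elements form, break and change their order in the same pattern.

So what do you see at the carbonyl group here? The new partner of C8 is a carbon, and the new partner of O9 is a hydrogen, and both of them come from the same end of propene. Which bonds change? The C7-H7 bond breaks, and the O9-H7 bond forms. The C8-C7 bond forms, joining the methylene end of propene to the carbonyl carbon. The C8-O9 bond drops to a single bond. What about the groups around them? The amino group and the methyl group on C8 are bonded there on both sides of the arrow, and the double bond of propene is drawn as a double bond on both sides too.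

How do the reacting atoms stand at the saddle point? There they form a ring of four atoms: C7, C8, O9 and H7.

In the product, `C/C=[CH:7]\[C:8](C)(N)[OH:9]`, C8 now bears a hydroxyl group and the alkenyl carbon C7 beside its methyl and amino groups, and C7 keeps one hydrogen.

Counted from the separated molecules: electronic energies, gas phase, geometries from B3LYP-D3(BJ)/def2-SVP throughout. This step's barrier reads 76.7 kcal/mol at B3LYP/def2-SVP and 71.4 kcal/mol at B3LYP-D3(BJ)/def2-SVP, a move by -5.3 kcal/mol. The class's own record, 89 steps computed alike: a median move of -4.8 kcal/mol, eight of ten from -6.6 kcal/mol to -3.8 kcal/mol: this step lies inside that span. A next step of this class computed alike: its barrier at B3LYP/def2-SVP plus the class's median, give or take 1.8 kcal/mol, is what to expect at B3LYP-D3(BJ)/def2-SVP: it held in eight of ten or more of these steps. On this step itself 76.7 kcal/mol with the median added gives 71.9 kcal/mol, 0.5 kcal/mol from the 71.4 kcal/mol at B3LYP-D3(BJ)/def2-SVP: within that allowance; without the median added the miss is 5.3 kcal/mol; this step is itself among the 89 steps counted.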